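`CC[N:8]=[N+:5]=[N-:9].CC(=O)OCC[C:7]#[CH:3]>>CC[n:8]1[n:5][n:9][cH:3][c:7]1CCOC(C)=O`

`CC[N:8]=[N+:5]=[N-:9].c1coc(C[C:7]#[CH:3])n1>>CC[n:8]1[n:5][n:9][cH:3][c:7]1Cc1ncco1`

The two reactions drawn here belong to one class: read from left to right, each is a 1,3-dipolar cycloaddition of an azide to an alkyne.

Common to both reactions is ethyl azide, whose ethyl group stands on N8 and whose chain of nitrogens runs N8, N5, N9, with N9 at the free end. Also common is a terminal alkyne in which C3 carries the hydrogen and C7 carries a methylene group. Two bonds form, N8-C7 and N9-C3, and they close a five-membered ring of N8, N5, N9, C3 and C7. No bond is drawn as breaking: the C7-C3 triple bond of the alkyne becomes a bond of the new ring. The one change lies on the methylene group attached to C7. In the acetoxymethyl member that methylene bears an acetoxymethyl group: a second methylene, then the ester oxygen and the acetyl group. In the oxazol-2-yl member it bears an oxazol-2-yl group, a five-membered ring of oxygen, nitrogen and three carbons, joined through the carbon between oxygen and nitrogen. The changed group thus stands next to a reacting atom, and none of its own atoms gains a bond. Each product is a triazole with the ethyl group on N8 and the substituted methylene on the adjacent C7.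

Two barriers that lie 1.0 kcal/mol or less apart count as too close to call; no structure is optimised anew in the solvent model: the geometries are the gas-phase ones; for either member a barrier is the height above the separated molecules; the numbers compared are electronic energies at B3LYP-D3(BJ)/def2-SVP.

For the acetoxymethyl member the barrier in the gas phase is 12.0 kcal/mol, for the oxazol-2-yl member it is 10.2 kcal/mol; between the two lies a gap of 1.8 kcal/mol, the oxazol-2-yl member being the lower.

The acetoxymethyl member's barrier stands at 13.2 kcal/mol and the oxazol-2-yl member's at 11.8 kcal/mol in a conductor-like polarizable continuum model of toluene, a gap of 1.4 kcal/mol with the oxazol-2-yl member as the lower.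

The change from the gas phase to the conductor-like model of toluene moves the acetoxymethyl member's barrier by +1.2 kcal/mol and the oxazol-2-yl member's by +1.6 kcal/mol; taken as the oxazol-2-yl member's barrier less the acetoxymethyl member's, the gap is -1.8 kcal/mol in the gas phase and -1.4 kcal/mol in the conductor-like model of toluene, a move of 0.4 kcal/mol.

Over 420 counted pairs, made of 327 reactions of this class, the sizes of the moves have these medians: 1.2 kcal/mol for a barrier, 0.2 kcal/mol for a gap; for eight of ten gaps the move is 0.5 kcal/mol or less; of the 226 pairs whose gap is called in the gas phase, the order in the conductor-like model of toluene is the same in 201, the reverse in none and too close to call in 25; the count takes in this pair too.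

With a further pair of the class in view, the gap in the conductor-like model of toluene is estimated as the gap in the gas phase, plus or minus 0.5 kcal/mol in eight cases of ten; the barriers themselves move at least twice as far: 1.2 kcal/mol in the median against 0.2 kcal/mol; how true the continuum model is lies outside these numbers.

The gap of this pair moves by 0.4 kcal/mol, which lies within the 0.5 kcal/mol that covers eight cases of ten; and the order stands: the lower barrier is the oxazol-2-yl member's in the gas phase and in the conductor-like model of toluene.

How often such an estimate holds was counted on some computed cases of the class; for further cases it may hold less often.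

The gas-phase barriers are better taken from ωB97M-V/def2-TZVP, which on the same geometries gives 19.1 kcal/mol for the acetoxymethyl member and 17.0 kcal/mol for the oxazol-2-yl member.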